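`C[Si:7](C)(C)[CH2:3][C:6](c1cccc(C#N)c1)=[O:8]`

Which bonds change in this step, how far does its barrier move between two kinds of calculation, and what allowance does that give for a next step of its class?

Si7-O8 has to form and Si7-C3 has to break in `C[Si:7](C)(C)[CH2:3][C:6](c1cccc(C#N)c1)=[O:8]>>C[Si:7](C)(C)[O:8][C:6](c1cccc(C#N)c1)=[CH2:3]`. The step drawn here, read from left to right, is a 1,3-shift of a silyl group from carbon to oxygen.

The reactant is an aryl ketone. Its carbonyl carbon C6 carries O8 by a double bond, and its two other bonds go to a benzene ring and to the methylene carbon C3. C3 bears two hydrogens and Si7. Si7 bears three methyl groups as well as C3, so it has four carbon neighbours in the reactant. O8 is bonded to C6 alone. The benzene ring has one substituent besides C6, a cyano group, which stands meta to the ring carbon bonded to C6. No atom in either molecule carries a formal charge.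

Four atoms have a change of bonding: Si7, C3, C6 and O8. The group that shifts is Si7 with its three methyl groups, and all three stay on Si7. The two hydrogens on C3, the benzene ring and the cyano group keep their bonds on both sides as drawn, and no hydrogen shifts.

In the product, C3-C6 rises to a double bond and C6-O8 drops to a single bond. O8 now bears C6 and Si7, Si7 has O8 as its fourth neighbour, and C3 is a terminal methylene.

Both barriers are electronic energies in the gas phase, counted from the reactant at its lowest located minimum, on geometries from B3LYP-D3(BJ)/def2-SVP. 34.3 kcal/mol at B3LYP-D3(BJ)/def2-SVP, 32.8 kcal/mol at B3LYP-D3(BJ)/def2-TZVP: this step's barrier moves by -1.5 kcal/mol between the two. Of its class 83 steps are computed alike: for them that move has a median of -1.6 kcal/mol, and eight of ten lie between -2.1 kcal/mol and -1.2 kcal/mol: this step lies inside that span. The barrier at B3LYP-D3(BJ)/def2-SVP with the class's median added came within 0.5 kcal/mol of the barrier at B3LYP-D3(BJ)/def2-TZVP in eight of ten or more of these steps: allow for as much on a next step of the class. This step's own sum, 32.7 kcal/mol, misses its barrier at B3LYP-D3(BJ)/def2-TZVP by 0.1 kcal/mol: within the allowance; taken as it is, the barrier at B3LYP-D3(BJ)/def2-SVP misses that at B3LYP-D3(BJ)/def2-TZVP by 1.5 kcal/mol; this step is itself among the 83 steps counted.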